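The ethoxycarbonyl member: `CCOC(=O)/[CH:8]=[CH:7]/[O:1][CH2:5][C:6]#[CH:2]>>CCOC(=O)[C@H:8]([CH:2]=[C:6]=[CH2:5])[CH:7]=[O:1]`. The phenoxy member: `c1ccc(O/[CH:8]=[CH:7]/[O:1][CH2:5][C:6]#[CH:2])cc1>>c1ccc(O[C@@H:8]([CH:2]=[C:6]=[CH2:5])[CH:7]=[O:1])cc1`.

Each of the two reactions drawn here, read from left to right, is a propargyl Claisen-type [3,3]-sigmatropic rearrangement to an allene.

Both reactions take place along the same chain of six atoms, C8, C7, O1, C5, C6 and C2, and in both the reactant is an ether of propargyl alcohol. O1 links the methylene carbon C5, which carries the terminal alkyne C6-C2, to the alkene carbon C7, which is double-bonded to C8. For both members, the new bond C8-C2 forms and O1-C5 breaks in the same step. C7-O1 rises to a double bond, C5-C6 rises to a double bond, and C8-C7 drops to a single bond. C6-C2, a triple bond in the reactant, is drawn as a double bond in the product. The one group that differs stands on C8, an atom that gains a bond. In the ethoxycarbonyl member, C8 carries an ethyl ester group, attached through its carbonyl carbon; in the phenoxy member, it carries a phenyl group attached through an ether oxygen. Each product is both an aldehyde and an allene: C7 and O1 make up the formyl group, and C2, C6 and C5 make up the allene, with C5 as its methylene end. In each product, C8 is a saturated carbon bearing hydrogen, the formyl group, the allene at C2 and the member's own group.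

The zero of both barriers is the reactant at its lowest located minimum; one set of geometries, from B3LYP-D3(BJ)/def2-SVP, serves both kinds of energy, and the harmonic frequencies come from there too; gaps of 1.0 kcal/mol or less are left uncalled; the barriers are given at B3LYP-D3(BJ)/def2-SVP, in the gas phase, all of them; for the free energies every molecule counts as an ideal gas at 1 atm and 298.15 K.

For the ethoxycarbonyl member the barrier in electronic energy is 30.2 kcal/mol, for the phenoxy member it is 24.0 kcal/mol: the phenoxy member has the lower barrier, by 6.2 kcal/mol.

The barriers in free energy are 28.4 kcal/mol for the ethoxycarbonyl member and 23.1 kcal/mol for the phenoxy member, a gap of 5.3 kcal/mol with the phenoxy member as the lower.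

Between electronic energy and free energy the two barriers move by -1.8 kcal/mol (the ethoxycarbonyl member) and -0.9 kcal/mol (the phenoxy member); taken as the phenoxy member's barrier less the ethoxycarbonyl member's, the gap is -6.2 kcal/mol in electronic energy and -5.3 kcal/mol in free energy, a move of 0.9 kcal/mol.

With 79 pairs of 54 reactions of this class counted, a single barrier moves by a median of 1.0 kcal/mol, the gap of a pair by a median of 0.5 kcal/mol, signs left aside; eight of ten gaps stay within 1.0 kcal/mol; of the 64 pairs whose gap is called in electronic energy, the order in free energy is the same in 62, the reverse in none and too close to call in 2; the count takes in this pair too.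

As for a further pair of this class, what the gap is in electronic energy serves as the estimate in free energy, and eight of ten stay within 1.0 kcal/mol of that; the barriers themselves move at least twice as far: 1.0 kcal/mol in the median against 0.5 kcal/mol; how true the harmonic treatment is lies outside these numbers.

This pair's gap moves by 0.9 kcal/mol, within the allowance of 1.0 kcal/mol; the order of the two holds, with the phenoxy member the lower in electronic energy as in free energy.

How often such an estimate holds was counted on some computed cases of the class; for further cases it may hold less often.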